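Question: for the addition of `[CH:1]#[C:3]C(F)(F)F` to `[CH2:4]=[N+:2](C)[N-:5]C(C)=O`, what does a reader of the bare structures forecast for the barrier, the lengths of the forming bonds and the position of the transition state, and what does the calculation give for each?

The forecaster thought at once of a cycloaddition in which both new bonds would close in a single transition state. Before that reasoning is retold, the names need fixing: partner A is `[CH2:4]=[N+:2](C)[N-:5]C(C)=O`, which bears N2, C4 and N5, and partner B is `[CH:1]#[C:3]C(F)(F)F`, which bears C1 and C3. As drawn, C4 is a methylene carbon doubly bonded to N2, which carries a formal positive charge and a methyl group. N5 carries the formal negative charge and an acetyl group. In the alkyne, C3 bears the trifluoromethyl group and C1 bears a hydrogen. The bonds C4-C1 and N5-C3 form, and the product `CC(=O)N1C(C(F)(F)F)=CCN1C` holds a five-membered ring.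

The forecaster reasoned that electrons would flow from a filled orbital of the first molecule into an empty orbital of the alkyne. It reasoned that the trifluoromethyl group should make the alkyne hungry for electrons. The filled orbital was mistakenly expected to weigh most on the methylene carbon (in an azomethine imine such as partner A it weighs most on the end nitrogen, N5), and the empty one was expected to weigh most on the alkyne carbon remote from the trifluoromethyl group. The forecaster concluded that the carbon-carbon contact should be the shorter of the two at the transition state. It reasoned further that the acetyl group would spread the negative charge on the nitrogen end, so that the carbon-nitrogen contact should stay longer. For the barrier, the forecaster argued that the acetyl group should steady the first molecule and push the barrier up, while the trifluoromethyl group should pull it down. It assumed also that the preformed complex would lie somewhat below the separated molecules. The forecaster judged that the balance should leave a barrier of middling height. Finally, the forecaster expected a strong release of energy from trading two pi bonds for two sigma bonds, and it inferred that the transition state should come early, with both forming bonds still long.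

Now the calculation, beginning with geometry. The optimised saddle point has a single imaginary frequency of 307i cm-1, and it shows C4-C1 at 2.25 Å at the transition state. On this carbon-carbon distance, the forecast of 2.15 Å for C4-C1 is 0.10 Å shorter than the calculated value and counts as a hit. The other contact in the same structure is N5-C3 at 2.37 Å. The forecast of 2.45 Å for N5-C3 is 0.08 Å longer than the calculated value and counts as a hit. For scale, the ring once closed has C4-C1 at 1.51 Å at the product end of the path and N5-C3 at 1.41 Å.

The next question is how far the bonding has come at the saddle point, and a convention is needed: by bond order is meant the Wiberg bond order in the IAO basis, by charge the IAO charge, at B3LYP-D3(BJ)/def2-SVP. Computed in that way, C4-C1 stands at 27% of its change in bond order at the transition state, and N5-C3 stands at 19% of its change in bond order. In addition, on average the two forming bonds stand at 23% of their change in bond order. As to where on the path the saddle point lies, the blind forecast that the transition state would be early holds: the transition state is early.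

The energies remain. Their convention is this: barriers are counted from the complex of the two partners; unless something else is named they are given in electronic energy, in the gas phase, at ωB97M-V/def2-TZVP//B3LYP-D3(BJ)/def2-SVP. Between the ends of the path the calculation finds a -61.8 kcal/mol reaction energy in electronic energy between the minima at the two ends of the path at ωB97M-V/def2-TZVP//B3LYP-D3(BJ)/def2-SVP in the gas phase. The climb from the complex to the saddle point comes out as a barrier in electronic energy above the complex of the two partners at ωB97M-V/def2-TZVP//B3LYP-D3(BJ)/def2-SVP in the gas phase that comes to 9.6 kcal/mol. Regarding the height of that climb, the blind forecast of 14.0 kcal/mol for the barrier in electronic energy above the complex of the two partners at ωB97M-V/def2-TZVP//B3LYP-D3(BJ)/def2-SVP in the gas phase lies 4.4 kcal/mol over the calculated value.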